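The forecaster could see the drawn structures and the list of bonds that change, and it could not see one number from the calculation. Drawn out with labels, the step is `[H]/N=[C:3]1/[CH:7](N)[CH:9]1[CH2:6]O>>[H]/N=[C:3]([CH2:6]O)/[CH:9]=[CH:7]\N`.

As a synthetic chemist I start with the left side. C3, C7 and C9 make a three-membered ring. C3 carries a double bond to nitrogen, C7 carries the amino group, and C9 carries C6, the carbon of the hydroxymethyl group. On the right side the ring is gone. C3 keeps its double bond to nitrogen and now holds C6 as well, and C9 stays joined to C3. C3-C7 breaks, C6-C9 breaks and C6-C3 forms, while C9-C7 rises to a double bond. So two bonds break and one forms, and the amino group ends up on an alkene carbon.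

The forecaster reasoned that a shift of a saturated carbon combined with ring opening would be hard to drive. It reasoned that the imine carbon C3 would be electrophilic and that C7 would take on cationic character as C3-C7 stretched. It expected the amino group on C7 to stabilize that character by lone-pair donation. That cationic character should in turn pull electron density out of C6-C9 toward C7 and C9. The forecaster thought that C6 would swing over to the electron-poor C3. The forecaster argued that this amino push and imine pull should bring the barrier below that of an unassisted alkyl shift. The forecaster judged that a saturated carbon would bridge poorly. It pictured a fairly symmetric bridged transition state. C3-C7 and C6-C9 should both be stretched there and still partly bonded, and C6-C3 should be partly formed. The forecaster concluded that the transition state should sit centrally between reactant and product. The forecaster guessed a figure for the barrier and a length for each of the two breaking bonds.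

Now the height of the climb. For the energies, barriers are counted from the minimum at the reactant end of the path; unless something else is named they are given in electronic energy, in the gas phase, at ωB97M-V/def2-TZVP//B3LYP-D3(BJ)/def2-SVP. In the calculation, on the geometries optimised at B3LYP-D3(BJ)/def2-SVP, the saddle point's and those of the minima on both sides, the barrier in electronic energy above the minimum at the reactant end of the path in the gas phase comes to 79.8 kcal/mol at B3LYP-D3(BJ)/def2-SVP, 83.0 kcal/mol at M06-2X/def2-TZVP and 86.0 kcal/mol at ωB97M-V/def2-TZVP. The blind forecast of 42.0 kcal/mol for the barrier in electronic energy above the minimum at the reactant end of the path at ωB97M-V/def2-TZVP//B3LYP-D3(BJ)/def2-SVP in the gas phase was 44.0 kcal/mol too low. Over the whole step, the calculation arrives at a reaction energy in electronic energy between the minima at the two ends of the path at ωB97M-V/def2-TZVP//B3LYP-D3(BJ)/def2-SVP in the gas phase that comes to -37.6 kcal/mol.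

The top of the climb is a true saddle point, with a single imaginary frequency of 717i cm-1. What moves there? Of the stretching of the three forming and breaking bonds in the imaginary mode, C6-C3 makes up 60%; of the stretching of the three forming and breaking bonds in the imaginary mode, C3-C7 makes up 38%; of the stretching of the three forming and breaking bonds in the imaginary mode, C6-C9 makes up 2%.

Now the ring bond that opens. The reactant has C3-C7 measuring 1.47 Å at the reactant end of the path, and the saddle point has C3-C7 measuring 1.66 Å at the transition state. The forecast of 2.15 Å for C3-C7 was 0.49 Å too long.

Next comes the bond that C6 leaves. The optimised reactant shows C6-C9 measuring 1.52 Å at the reactant end of the path, and the optimised saddle point shows C6-C9 measuring 2.34 Å at the transition state. The forecast of 2.05 Å for C6-C9 was 0.29 Å too short.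

For the bond that forms, the saddle point has C6-C3 measuring 2.02 Å, and the product has C6-C3 measuring 1.53 Å at the product end of the path.

How far has each bond come at the top of the climb? By bond order is meant the Wiberg bond order in the IAO basis, by charge the IAO charge, at B3LYP-D3(BJ)/def2-SVP. The saddle point has C6-C3 with a bond order of 0.40 at the transition state, C6-C9 with a bond order of 0.24 and C3-C7 with a bond order of 0.67. Beside them stands C9-C7 with a bond order of 1.09. Counted from reactant to product, C6-C3 stands at 40% of its change in bond order, C6-C9 stands at 76% of its change in bond order, and C3-C7 stands at 31% of its change in bond order. The bridge is less symmetric than the forecaster pictured, with C6 closer to C3 than to C9. On average the three forming and breaking bonds stand at 49% of their change in bond order. In sequence, along the path C6-C3 lags behind C6-C9, and along the path C3-C7 lags behind C6-C9. Along the path the bonds change in one stage.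

Last, the place of the saddle point on the path. The blind forecast that the transition state would be central holds: the saddle point is central.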